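Bonds to make and break in `C[C:5](=O)[N:3](O)[C:7](N)=[O:8]>>C[C:5](=O)[O:8]/[C:7](N)=[N:3]\O`, by label: C5-O8 has to be made and N3-C5 has to be broken. What changes in this step is this: a carbon-oxygen bond forms, a carbon-nitrogen bond breaks, a carbon-nitrogen single bond becomes a double bond and a carbon-oxygen double bond becomes a single bond; the class of this step holds steps that start from one molecule, taken from two public data sets and computed anew, that share one pattern of such changes with it. For the class it counts which bonds change and which of them share an atom, nothing else in the molecule; no member has more than 10 non-hydrogen atoms.

The reactant is a urea with an acetyl group and a hydroxy group on the same nitrogen. N3 carries three neighbours: the acetyl carbon C5, a hydroxy oxygen and the urea carbon C7. C5 is a carbonyl carbon with a methyl group and its own doubly bonded oxygen. C7 is the other carbonyl carbon, with an amino group and the doubly bonded O8. Along the chain, O8 stands three bonds from C5, by way of C7 and N3. At the saddle point the reacting atoms N3, C5, O8 and C7 form a ring of four atoms. N3-C7 rises to a double bond and C7-O8 drops to a single bond. The product is an open-chain acetate ester: O8 now bears the acetyl group and links it to C7, C7 bears the amino group and O8, and N3 bears the hydroxy group and its double bond to C7.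

Barriers from the minimum at the reactant end of the path, in electronic energy, in the gas phase, on geometries optimised at B3LYP-D3(BJ)/def2-SVP. This step's barrier is 64.1 kcal/mol at B3LYP/def2-SVP and 63.9 kcal/mol at B3LYP-D3(BJ)/def2-SVP: it moves by -0.2 kcal/mol. In its class, 122 steps computed alike, the same change comes to +0.3 kcal/mol in the median and to between -0.5 kcal/mol and +1.0 kcal/mol in eight of ten: this step lies inside that span. A small median move, +0.3 kcal/mol: the allowance is what to mind; for a next step of this class computed alike, add the class's median to its barrier at B3LYP/def2-SVP and allow 0.8 kcal/mol either way for the barrier at B3LYP-D3(BJ)/def2-SVP: it held in eight of ten or more of these steps. For this step the sum of 64.1 kcal/mol and the median is 64.4 kcal/mol; the barrier at B3LYP-D3(BJ)/def2-SVP is 63.9 kcal/mol, 0.5 kcal/mol away, within the allowance; without the median the distance is 0.2 kcal/mol; on this step the median added makes the miss larger, not smaller. This step belongs to the 122 steps counted.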